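`N#CC[C:9](CC#N)=[S+:5][O-:6].FC(F)(F)[C:4]#[CH:2]`

Which bonds have to be made, and which broken, among C9, S5, O6, C2 and C4 in `N#CC[C:9](CC#N)=[S+:5][O-:6].FC(F)(F)[C:4]#[CH:2]>>N#CC[C:9]1(CC#N)[S:5][O:6][C:4](C(F)(F)F)=[CH:2]1`?

As drawn, from left to right, this step is a 1,3-dipolar cycloaddition of a sulfine (a thiocarbonyl oxide) to an alkyne.

Two bonds form: C9-C2 and O6-C4. No drawn connection breaks outright, and every pair of atoms joined in the reactants is still joined in the product. Two of those connections lose a bond as drawn: C9-S5 drops to a single bond, and C2-C4 drops from a triple bond to a double bond.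

What does the sulfine `N#CC[C:9](CC#N)=[S+:5][O-:6]` carry at its reacting atoms? The chain C9, S5, O6 has three atoms, and the two new bonds land on its ends, C9 and O6, while S5 takes no new partner. C9 bears no hydrogen; it carries two identical side chains, each a methylene carbon with a cyano group on it. S5 has a formal positive charge and O6, bonded to S5 alone, a formal negative charge.

What does the alkyne `[CH:2]#[C:4]C(F)(F)F` carry? The two ends of its triple bond differ. C2 bears a hydrogen, and C4 bears a trifluoromethyl group. As drawn, the hydrogen-bearing end C2 meets the carbon end of the sulfine, and the trifluoromethyl-bearing end C4 meets the oxygen end.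

What is new in the product `N#CC[C:9]1(CC#N)[CH:2]=[C:4](C(F)(F)F)[O:6][S:5]1`? It has a five-membered ring, closed through C9, S5, O6, C4 and C2, and neither S5 nor O6 has a formal charge any more. C9 now bears four carbon or sulfur partners and no double bond, while C4 bears oxygen beside its trifluoromethyl group.

The geometries come from B3LYP-D3(BJ)/def2-SVP; the barriers, electronic energies in the gas phase, count from the separated molecules.

At B3LYP-D3(BJ)/def2-SVP this step's barrier is 10.7 kcal/mol, at B3LYP-D3(BJ)/def2-TZVP 18.8 kcal/mol: a move by +8.1 kcal/mol.

The class's own record, 511 steps computed alike: a median move of +8.2 kcal/mol, eight of ten from +6.9 kcal/mol to +9.8 kcal/mol: this step lies inside that span.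

The barrier at B3LYP-D3(BJ)/def2-SVP with the class's median added came within 1.6 kcal/mol of the barrier at B3LYP-D3(BJ)/def2-TZVP in eight of ten or more of these steps: allow for as much on a next step of the class.

Held against this step: the sum, 18.9 kcal/mol, lies 0.1 kcal/mol from the barrier at B3LYP-D3(BJ)/def2-TZVP, 18.8 kcal/mol: inside the allowance.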